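What do the drawn structures alone tell us? The reactant `C[N:6]1C[C:5](O)=[C:7](O)[C:3]1=[O:2]` is a ring of five atoms. N6 carries a methyl group and is bonded to the carbonyl carbon C3, which bears O2. C3 is joined to C7, and C7 to C5 by a double bond; C5 and C7 each carry a hydroxyl group. A methylene group links C5 back to N6.

In the product `C[N:6]1C[C@@:5]1(O)[C:7](O)=[C:3]=[O:2]` the nitrogen has changed partners. N6-C3 breaks and N6-C5 forms, so N6, the methylene carbon and C5 now make a ring of three atoms. C7-C5 drops to a single bond, and C3-C7 rises to a double bond, which leaves C3 doubly bonded on both sides, to C7 and to O2. At the saddle point the reacting atoms form a ring of four atoms.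

The geometries of the saddle point and of the minima on both sides were optimised at B3LYP-D3(BJ)/def2-SVP; the other levels are single points on them. How high is the barrier, and how does the number move from one level to another? Before any energy the convention has to be known: energies are given in electronic energy at B3LYP-D3(BJ)/def2-SVP in the gas phase, unless something else is named, and a barrier is counted from the minimum at the reactant end of the path.

What does each level give for the climb? According to the calculation, on the geometries optimised at B3LYP-D3(BJ)/def2-SVP, the saddle point's and those of the minima on both sides, the barrier in electronic energy above the minimum at the reactant end of the path in the gas phase comes to 81.5 kcal/mol at B3LYP/def2-SVP, 80.5 kcal/mol at M06-2X/def2-TZVP, 79.8 kcal/mol at ωB97M-V/def2-TZVP and 81.2 kcal/mol at B3LYP-D3(BJ)/def2-SVP.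

What separates the two ends of the path? The geometry's own level gives a reaction energy of 68.7 kcal/mol in electronic energy between the minima at the two ends of the path at B3LYP-D3(BJ)/def2-SVP in the gas phase. With the dispersion term left out the calculation gives a reaction energy of 68.1 kcal/mol in electronic energy between the minima at the two ends of the path at B3LYP/def2-SVP//B3LYP-D3(BJ)/def2-SVP in the gas phase. The next functional gives a reaction energy of 63.3 kcal/mol in electronic energy between the minima at the two ends of the path at M06-2X/def2-TZVP//B3LYP-D3(BJ)/def2-SVP in the gas phase. The remaining one gives a reaction energy of 64.9 kcal/mol in electronic energy between the minima at the two ends of the path at ωB97M-V/def2-TZVP//B3LYP-D3(BJ)/def2-SVP in the gas phase.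

Now the shifts of the barrier against the geometry's own level. What does the dispersion term do? In the calculation, at B3LYP-D3(BJ)/def2-SVP, in electronic energy, the D3(BJ) dispersion term moves the barrier, counted from the minimum at the reactant end of the path, by 0.3 kcal/mol, which counts as about the same. What does the change of functional and basis set do? Going from B3LYP-D3(BJ)/def2-SVP to M06-2X/def2-TZVP//B3LYP-D3(BJ)/def2-SVP, in electronic energy in the gas phase, moves the barrier, counted from the minimum at the reactant end of the path, by 0.8 kcal/mol, which counts as about the same. For the remaining level, going from B3LYP-D3(BJ)/def2-SVP to ωB97M-V/def2-TZVP//B3LYP-D3(BJ)/def2-SVP, in electronic energy in the gas phase, lowers the barrier, counted from the minimum at the reactant end of the path, by 1.5 kcal/mol.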